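Student: Which bonds change in this step, and what sits at the reacting atoms?

Tutor: Start from the drawing: `CCC(=O)[C:2]1=[CH:7][C@@H:8](C)[N:1]=[N:4][CH2:3]1>>CCC(=O)[C:2](/[CH:7]=[CH:8]/C)=[CH2:3].[N:1]#[N:4]`. As drawn, from left to right, this step is a retro-Diels-Alder loss of dinitrogen from a 3,6-dihydropyridazine to a diene. The reactant `CCC(=O)[C:2]1=[CH:7][C@@H:8](C)[N:1]=[N:4][CH2:3]1` is a six-membered ring of C2, C7, C8, N1, N4 and C3. A propanoyl group sits on C2, with its carbonyl carbon joined directly to that ring atom. C8, one reacting carbon, carries a methyl group and one hydrogen and is drawn as a stereocentre. C3, the other reacting carbon, is a methylene group bonded to C2. C7 carries one hydrogen and lies between C2 and C8. Two bonds break: C8-N1 and C3-N4. N1 and N4 leave as dinitrogen, `[N:1]#[N:4]`, and N4-N1 is drawn double in the ring and triple in that molecule. C7-C2 drops to a single bond. C8-C7 rises to a double bond, and C2-C3 rises to a double bond. The diene `[CH2:3]=[C:2](/[CH:7]=[CH:8]/C)C(=O)CC` has C3 as a methylene end, and its C8-C7 double bond is drawn trans.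

Each barrier stands above the reactant at its lowest located minimum; a solvent model enters by single points alone, on the geometries optimised in the gas phase; the barriers told here are electronic energies, all at B3LYP-D3(BJ)/def2-SVP. This step's barrier stands at 7.9 kcal/mol in the gas phase and at 9.5 kcal/mol in a conductor-like polarizable continuum model of acetonitrile; that makes a shift of +1.6 kcal/mol. In the class as counted, 345 steps, this change of medium moves the barrier by +1.9 kcal/mol in the median; +0.8 kcal/mol to +2.3 kcal/mol covers eight of ten steps; this step, itself counted, lies within that span. If a further step of this class is in question, its barrier in the gas phase plus 1.9 kcal/mol stands for the one in the conductor-like model of acetonitrile, the margin being 1.1 kcal/mol (so far does the span reach from its median); the margin tells how well the one medium's barrier can stand in for the other's, nothing on the continuum model's accuracy; more than half of the median shift is margin here (1.1 kcal/mol of 1.9 kcal/mol): the direction carries to a further step, the size much less so. Worked through for this step, 7.9 kcal/mol plus 1.9 kcal/mol equals 9.8 kcal/mol; in the conductor-like model of acetonitrile the calculation finds 9.5 kcal/mol, so that 0.3 kcal/mol lies between the two, inside the margin; with nothing added the gap would be 1.6 kcal/mol.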